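At the reactant end of the path stand two molecules, `C[C:1]#[N+:6][CH2-:7]` and `C[C:8](C)=[N:3]C1CC1`. One of them has a methyl group on C1, and C1 is triple-bonded to N6. The drawing puts a plus sign on N6 and a minus sign on C7, a methylene end joined to N6. The other molecule has two methyl groups on C8, which is double-bonded to N3, and N3 carries the cyclopropyl ring.

The product end of the path is drawn as `C[C:1]1=[N:6][CH2:7][N:3](C2CC2)[C:8]1(C)C`. Its central ring has five members. Going round that ring as drawn, C1 is double-bonded to N6, N6 is joined to C7, C7 to N3, N3 to C8, and C8 back to C1. C1, N6 and C7 come from one molecule, C8 and N3 from the other. C8 keeps its two methyl groups, C1 keeps its one, and N3 keeps the cyclopropyl ring.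

Laid side by side, the two drawings show what must happen. C1 and C8 stand in separate molecules at the reactant end, and C1-C8 forms. So do C7 and N3, and C7-N3 forms. These two new bonds close the ring, and C8-N3 drops to a single bond. The step drawn here, read from left to right, is a 1,3-dipolar cycloaddition of a nitrile ylide to an imine.

Numbers on these bonds need two conventions. Here the level is B3LYP-D3(BJ)/def2-SVP in the gas phase, energies are told in electronic energy and a barrier is measured from the complex of the two partners, save where something else is named. The bond orders are of Wiberg's kind, in the IAO basis and the charges are IAO charges.

Where does the transition state lie? The transition state lies at 38% of the stretch of the path in which the bonds change.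

How far apart are C1 and C8 there, and C7 and N3? 38% into the stretch of the path in which the bonds change, the electronic energy at B3LYP-D3(BJ)/def2-SVP in the gas phase stands at 12.8 kcal/mol above the complex of the two partners; C1-C8 is 2.30 Å long (bond order 0.27), C7-N3 is 2.38 Å long (0.22).

How far have the bond changes come at that point? Judged by how far the bond changes have come at the transition state, 25% on average (under 40% early, over 60% late), the transition state is early; the per cent of the stretch says where it lies on the way, which is another measure.

How high does the energy stand at the transition state? The climb comes out as a barrier of 12.8 kcal/mol in electronic energy above the complex of the two partners at B3LYP-D3(BJ)/def2-SVP in the gas phase. Beside it stands a barrier of 13.4 kcal/mol in electronic energy above the complex of the two partners at ωB97M-V/def2-TZVP//B3LYP-D3(BJ)/def2-SVP in the gas phase.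

The path runs in one stage. Which lengths do C1-C8 and C7-N3 reach beyond the transition state? 99% into the stretch of the path in which the bonds change, the electronic energy at B3LYP-D3(BJ)/def2-SVP in the gas phase stands at 39.4 kcal/mol below the complex of the two partners; C1-C8 is 1.68 Å long (bond order 0.90), C7-N3 is 1.59 Å long (0.93). The point at 99% of that stretch is not the path's end: its energy stands 14.1 kcal/mol above the minimum at the product end of the path. The calculation gives a -53.5 kcal/mol reaction energy in electronic energy between the minima at the two ends of the path at B3LYP-D3(BJ)/def2-SVP in the gas phase. B3LYP-D3(BJ)/def2-SVP puts this step's reaction energy too high: on the same geometries ωB97M-V/def2-TZVP gives -61.7 kcal/mol.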